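`CC(C)(C)O[C:3]([C:9](=[OH+])[CH:5]=[CH2:1])=[CH2:7]`

Let us begin with what has to be made and unmade. C1-C7 forms; it is the one new bond on the board. C1-C5 drops to a single bond, C3-C7 drops to a single bond, the bond from C9 to its oxygen drops to a single bond, and C3-C9 rises to a double bond. No bond has to break outright, and every hydrogen stays on the atom that carries it.

Now the structures that hold these bonds. We write the reactant as `CC(C)(C)O[C:3]([C:9](=[OH+])[CH:5]=[CH2:1])=[CH2:7]`. Let us walk along its chain. C7 is a methylene end with a double bond to C3. C3 carries the tert-butoxy group through its oxygen and is joined to C9. C9 bears the oxygen with its hydrogen, and the drawing puts the plus sign on that oxygen. C9 is joined to C5, and C5 has a double bond to C1, the second methylene end. So the two methylene ends sit at opposite ends of one chain, and joining them closes a ring.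

The product we write as `CC(C)(C)O[C:3]1=[C:9](O)[CH+:5][CH2:1][CH2:7]1`. It is a five-membered ring. Going round it, we meet C3, C9, C5, C1 and C7. The hydroxyl group stands on C9, the tert-butoxy group stays on C3, and the drawing now puts the plus sign on C5.

That leaves us with open questions. How high is the climb from one structure to the other? Where on the path does the transition state lie? At what point is C1-C7 through the middle of its change? And does the path stop at an intermediate anywhere on the way?

We need two conventions on the board. For the energies, barriers are counted from the minimum at the reactant end of the path; unless something else is named they are given in electronic energy, in the gas phase, at B3LYP-D3(BJ)/def2-SVP. For the bonds, charges are IAO charges and bond orders are Wiberg bond orders in the IAO basis.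

Let us start near the reactant end and look at the gap between the two methylene ends, C1 and C7. 2% into the stretch of the path in which the bonds change, the electronic energy at B3LYP-D3(BJ)/def2-SVP in the gas phase stands at 3.6 kcal/mol above the minimum at the reactant end of the path; C1-C7 is 2.75 Å long (bond order 0.11).

Now we go to the top of the climb. The calculation puts the saddle point at a barrier of 8.4 kcal/mol in electronic energy above the minimum at the reactant end of the path at B3LYP-D3(BJ)/def2-SVP in the gas phase. Right beside it we write a barrier of 9.5 kcal/mol in electronic energy above the minimum at the reactant end of the path at ωB97M-V/def2-TZVP//B3LYP-D3(BJ)/def2-SVP in the gas phase. As for its place, the transition state lies at 39% of the stretch of the path in which the bonds change. Reading the bonds there, judged by how far the bond changes have come, the transition state is early.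

We stay with the new bond on the way down the other side. Then C1-C7 reaches half of its change at 54% of the stretch of the path in which the bonds change.

Our next stop is close to the product end, and the thing to look at is once again the pair C1 and C7, now in the ring. 97% into the stretch of the path in which the bonds change, the electronic energy at B3LYP-D3(BJ)/def2-SVP in the gas phase stands at 21.4 kcal/mol below the minimum at the reactant end of the path; C1-C7 is 1.64 Å long (bond order 0.94).

One question is left on the board. Does the path stop at an intermediate anywhere between the two ends? The path runs in one stage.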